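Let's take this step from the structures up: `Br[C:5]#[N+:9][O-:7].CO[C:2]1=[CH:8]CCCC1>>CO[C@:2]12CCCC[C@H:8]1[C:5](Br)=[N:9][O:7]2`. What sits on the reacting atoms? On the left you have a short chain. C5 carries a bromine and is triple-bonded to N9, N9 bears a formal plus charge, and O7 on the far end of the chain bears a formal minus charge. On the right you have a six-membered ring with one double bond, C8-C2. C2 carries the methoxy group, C8 carries a single hydrogen, and the other four ring carbons are methylene groups.

Now look across the arrow. Which atoms have found each other? C5 keeps its bromine and is now bonded to C8, the ring carbon with the hydrogen. O7 is now bonded to C2, so the carbon with the methoxy group carries two oxygens in the product. That gives you two new bonds, C5-C8 and O7-C2, and no bond on the drawn list breaks. Both ends of the chain have added across the double bond, so this is a cycloaddition. The six-membered ring survives and shares C2 and C8 with a new ring made of C2, C8, C5, N9 and O7. You can also see that neither N9 nor O7 carries a formal charge in the product, and that C2 and C8 are drawn as stereocentres. At the saddle point, the calculation has the reacting atoms in a ring of five atoms.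

How high is the pass to that saddle point?

Energies are electronic, at B3LYP-D3(BJ)/def2-SVP; the barrier is counted from the complex of the two partners; each number in a solvent rests on single points at the gas-phase geometries and is set against the gas phase; 0.5 kcal/mol or less counts as about the same. For this cycloaddition, the calculation finds a barrier of 14.6 kcal/mol in the gas phase. Acetonitrile leaves the barrier unchanged to the tenth of a kcal/mol in the conductor-like model and lowers it by 0.5 kcal/mol in SMD: both count as about the same as in the gas phase. Toluene leaves the barrier unchanged to the tenth of a kcal/mol in the conductor-like model and leaves it unchanged to the tenth of a kcal/mol in SMD: both count as about the same as in the gas phase. Between the two solvents in the conductor-like model the barrier differs by 0.0 kcal/mol, which counts as about the same. Charges are IAO charges. The labelled atoms are C5, N9 and O7 of the chain and C2 and C8 of the ring: C5-C8 and O7-C2 form, C5-N9 drops to a double bond, C8-C2 drops to a single bond, and O7-N9 is drawn as a single bond on both sides of the arrow. The labelled atoms bear 0.12 e less charge, whatever its sign, at the transition state than at the reactant end of the path. Take 100 steps computed alike whose labelled atoms bear over 0.10 e less charge, signs aside, at the transition state: acetonitrile in the conductor-like model lowers the barrier in 30 of them, leaves it about the same in 35 and raises it in 35; this step is among the 35 with about the same barrier; in SMD acetonitrile leaves this step's barrier about the same.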